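`C[Si](C)(C)[C:1]1=[C:3](Cl)[CH2:2][N:7]=[N:5][CH2:9]1>>C[Si](C)(C)[C:1]([C:3](Cl)=[CH2:2])=[CH2:9].[N:7]#[N:5]`

`CCC(=O)[C:1]1=[C:3](Cl)[CH2:2][N:7]=[N:5][CH2:9]1>>CCC(=O)[C:1]([C:3](Cl)=[CH2:2])=[CH2:9].[N:7]#[N:5]`

Read from left to right, both reactions drawn here are of one class: each is a retro-Diels-Alder loss of dinitrogen from a 3,6-dihydropyridazine to a diene.

The single change between the two structures is the group on C1: a trimethylsilyl group, bound through silicon, in the trimethylsilyl member, and a propanoyl group, bound through its carbonyl carbon, in the propanoyl member. Each reactant is a six-membered ring of four carbons and two adjacent nitrogens. In both members, C1 and C3 share the ring's carbon-carbon double bond and C3 bears a chlorine. The methylene carbons C2 and C9 link this unit to N7 and N5, and these two nitrogens are joined by a double bond. Two bonds break in each reaction, C2-N7 and C9-N5, and no pair of separate atoms becomes bonded. C2-C3 rises to a double bond, and so does C1-C9. C3-C1 drops to a single bond, and N5-N7 rises to a triple bond. C1 belongs to neither breaking bond. It stands next to C9, one end of the breaking C9-N5 bond, and C3 lies between it and C2. Each reaction gives dinitrogen and an open-chain diene with methylene ends at C2 and C9, the chlorine on C3 and the varied group on C1.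

Every barrier below is an electronic energy in the gas phase; the geometries come from B3LYP-D3(BJ)/def2-SVP for both levels; which barrier is the lower is said only for gaps over 1.0 kcal/mol; either member's barrier starts from the reactant at its lowest located minimum.

The barriers at B3LYP-D3(BJ)/def2-SVP are 10.8 kcal/mol for the trimethylsilyl member and 12.2 kcal/mol for the propanoyl member; the gap is 1.4 kcal/mol, and the lower barrier is the trimethylsilyl member's.

For the trimethylsilyl member the barrier at ωB97M-V/def2-TZVP is 13.7 kcal/mol, for the propanoyl member it is 14.9 kcal/mol; the trimethylsilyl member's is the lower by 1.2 kcal/mol.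

From B3LYP-D3(BJ)/def2-SVP to ωB97M-V/def2-TZVP the trimethylsilyl member's barrier moves by +2.9 kcal/mol and the propanoyl member's by +2.7 kcal/mol; the gap between the two, counted as the propanoyl member's barrier less the trimethylsilyl member's, changes from +1.4 kcal/mol to +1.2 kcal/mol, by 0.2 kcal/mol.

Over 315 counted pairs, made of 253 reactions of this class, a single barrier moves by a median of 3.4 kcal/mol, the gap of a pair by a median of 0.4 kcal/mol, signs left aside; eight of ten gaps stay within 0.8 kcal/mol; among the 144 pairs with a called gap at B3LYP-D3(BJ)/def2-SVP the order is the same at ωB97M-V/def2-TZVP for 120, the other way round for none and too close to call for 24; the count takes in this pair too.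

For a further pair of this class, the estimate of the gap at ωB97M-V/def2-TZVP is the gap at B3LYP-D3(BJ)/def2-SVP, to within 0.8 kcal/mol in eight cases of ten; a single barrier is another matter: its median move, 3.4 kcal/mol, is at least twice the gap's, 0.4 kcal/mol; what is counted is what the change of level does to a pair's gap, not the error of either level.

This pair's gap moves by 0.2 kcal/mol, within the allowance of 0.8 kcal/mol; and the order stands: the lower barrier is the trimethylsilyl member's at B3LYP-D3(BJ)/def2-SVP and at ωB97M-V/def2-TZVP.

How often such an estimate holds was counted on some computed cases of the class; for further cases it may hold less often.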